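Let us begin with what our forecaster has on the board: the structures, the bonds that change, the level, the medium and the question asked. What it lacks is every number of the calculation. Here is the step as drawn: `CO[c:1]1o[cH:9][cH:6][cH:3]1.C/[N:5]=[CH:7]/C1CC1>>CO[C@:1]12O[C@H:9]([CH:6]=[CH:3]1)[N:5](C)[C@H:7]2C1CC1`. The step drawn here, read from left to right, is a hetero-Diels-Alder reaction of a diene with a heterodienophile. Partner A is `CO[c:1]1[cH:3][cH:6][cH:9]o1`, which bears C1, C3, C6 and C9, and partner B is `C/[N:5]=[CH:7]/C1CC1`, which bears N5 and C7.

Let us read the drawing together. Partner A is a five-membered ring with one oxygen in it. C1 and C9 flank that oxygen, and C1 carries a methoxy group. Partner B has a carbon-nitrogen double bond, with a methyl group on N5 and a cyclopropyl group on C7. Two new bonds form, C1-C7 and C9-N5, and the ring oxygen ends up as a one-atom bridge between C1 and C9. C7-N5 drops to a single bond, C1-C3 and C6-C9 drop to single bonds, and C3-C6 rises to a double bond.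

Now the forecaster's reasoning. The methoxy group on C1 should push electron density into the ring, and partner A should be the electron-rich side. Neither group on partner B should withdraw electrons, so the electronic match should be weak. The forecaster reasoned that this weak match would raise the barrier. It argued that the stabilisation of the ring would also have to be paid for.

For the bonds, C7 should be the electrophilic end of the double bond. The forecaster mistook C1 for the nucleophilic end, which in this diene is the far carbon C9, and so expected C1 to take up C7 under the push of the methoxy group and the ring oxygen. The forecaster concluded that C1-C7 would be the shorter and more developed bond. N5 would bring a lone pair toward an electron-rich C9, and the forecaster judged that pairing to be unfavourable. So C9-N5 should lag and stay the longer contact. The forecaster concluded that the transition state would stand at a central position along the path. It reasoned that one bond would be advanced while the other would stay open, and that the step would release no great energy.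

Now we leave the forecast and turn to the calculation. Unless something else is named, an energy here is an electronic energy at ωB97M-V/def2-TZVP on geometries from B3LYP-D3(BJ)/def2-SVP in the gas phase and a barrier is counted from the separated molecules. By bond order is meant the Wiberg bond order in the IAO basis, by charge the IAO charge, at B3LYP-D3(BJ)/def2-SVP.

Set the frontier orbitals of the two partners side by side: the gap from the HOMO of partner B to the LUMO of partner A at B3LYP-D3(BJ)/def2-SVP, 7.3 eV, is larger than the gap from the HOMO of partner A to the LUMO of partner B at B3LYP-D3(BJ)/def2-SVP, 5.6 eV. Next, the charge between the partners: partner A has given up 0.14 e of charge at the transition state, and partner B has taken up 0.14 e of charge at the transition state. Reaching the saddle point costs each partner a change of shape: the electronic distortion energy of partner B at B3LYP-D3(BJ)/def2-SVP in the gas phase, 19.0 kcal/mol, is smaller than that of partner A, 28.6 kcal/mol. Those two partners then meet with an electronic interaction energy of -20.0 kcal/mol between the two distorted partners at the transition state at B3LYP-D3(BJ)/def2-SVP in the gas phase. For the whole step, from left to right, we write down a reaction energy of -5.2 kcal/mol between the separate, relaxed molecules of the two sides, in electronic energy at ωB97M-V/def2-TZVP//B3LYP-D3(BJ)/def2-SVP in the gas phase.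

And the climb itself? In the calculation, on the geometries optimised at B3LYP-D3(BJ)/def2-SVP, the saddle point's and those of the minima on both sides, the barrier in electronic energy above the separated molecules in the gas phase comes to 27.7 kcal/mol at B3LYP-D3(BJ)/def2-SVP, 27.3 kcal/mol at M06-2X/6-31G(d), 24.2 kcal/mol at PBE0-D3(BJ)/def2-SVP, 29.4 kcal/mol at ωB97X-D/def2-SVP and 31.4 kcal/mol at ωB97M-V/def2-TZVP. The blind forecast of 30.0 kcal/mol for the barrier in electronic energy above the separated molecules at ωB97M-V/def2-TZVP//B3LYP-D3(BJ)/def2-SVP in the gas phase lies 1.4 kcal/mol under the calculated value and counts as a hit.

Now the geometry of the path. Along the path the bonds change in one stage. The optimised product end carries a C1-C7 distance of 1.59 Å at the product end of the path and a C9-N5 distance of 1.48 Å. We walk back to the transition state, where the structure has a C1-C7 distance of 2.14 Å at the transition state. The forecast of 2.12 Å for C1-C7 is 0.02 Å shorter than the calculated value and counts as a hit. For C9-N5, the same structure has a C9-N5 distance of 1.90 Å. On that contact, the forecast of 2.45 Å for C9-N5 is 0.55 Å longer than the calculated value.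

Let us stay at this point of the path and write the bond orders on the board. The forming bonds carry a C1-C7 bond order of 0.40 and a C9-N5 bond order of 0.50. Along the carbon backbone of partner A we find a C3-C6 bond order of 1.56, a C1-C3 bond order of 1.23 and a C6-C9 bond order of 1.23. The carbon-nitrogen bond of partner B stands at a C7-N5 bond order of 1.37.

How far has each forming bond travelled from one end of the path to the other? C1-C7 has made 45% of its change in bond order, and C9-N5 has made 53% of its change in bond order. The forecast that C1-C7 would be the shorter and more developed bond, with C9-N5 lagging, does not hold. On average the two forming bonds stand at 49% of their change in bond order. For the look of the transition state, the blind forecast that the transition state would be central holds: the transition state is central.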